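Two bonds change in `c1(OC(F)F)ccc(S(N2CCC(CC2)[N:8]2C[C@@H](CCC2)C)(=O)=O)cc1.[CH3:7][Br:1]>>C[C@@H]1CCC[N@@+:8](C2CCN(S(=O)(=O)c3ccc(OC(F)F)cc3)CC2)([CH3:7])C1.[Br-:1]`: N8-C7 forms and C7-Br1 breaks. The drawing shows a halide displacement at carbon by a tertiary amine. In the substrate, N8 is a member of a six-membered ring and carries three carbon substituents, one of which belongs to a second six-membered ring. C7 is the methyl carbon of the bromomethane. In the product, N8 carries four carbon substituents and a formal positive charge, and the bromide carries a negative charge. How high is the barrier for this step? One saddle point can be quoted in several ways, so which kind of energy belongs to a given number, and from where is that number counted?

The source of the energies and coordinates is a neural network potential, OrbMol v2. Throughout, counting starts at the isolated molecules, in gas-phase electronic energy, unless noted. For this step the computation finds a 17.7 kcal/mol barrier in electronic energy above the isolated molecules. The path was followed from a single initial conformer.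

What becomes of that number when the bare electronic energy gives way to free energy? The treatment of low modes after Grimme gives each vibration an entropy between that of a harmonic oscillator and that of a free rotor, nearer the rotor the softer the vibration, while zero-point energy and enthalpy stay harmonic. On this treatment, free energy (1 atm, 298 K, Grimme's treatment of low modes) instead of electronic energy raises the barrier measured from the separate molecules by 13.8 kcal/mol. The step then carries a 31.5 kcal/mol barrier in free energy above the separated molecules.

From where is the barrier counted? Two partners offer two zeros: the molecules apart, or the two molecules held together as one pair. With the second zero, the same saddle point carries a 24.0 kcal/mol barrier in electronic energy above the complex of both partners. Put side by side, counting from the partners' complex instead of the separate molecules puts 6.3 kcal/mol on the electronic barrier. In free energy, the second zero gives a 26.3 kcal/mol barrier in free energy above the complex of both partners. The potential imitates ωB97M-V in def2-TZVPD.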